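What stands at the reactant end of the path, where every bond is still as drawn? Two separate molecules. One of them, `COC(=O)[c:1]1oc(=O)[cH:9][cH:6][cH:7]1`, is a six-membered ring of five carbons and one oxygen. The ring oxygen has a carbonyl carbon on one side and C1 on the other, and C1 carries a methyl ester group. The other molecule, `CO[C:5]#[CH:8]`, is a chain of two carbons joined by the triple bond C8-C5, with a methoxy group on C5 and a hydrogen on C8.

The whole reaction is `COC(=O)[c:1]1oc(=O)[cH:9][cH:6][cH:7]1.CO[C:5]#[CH:8]>>COC(=O)[C@@:1]12OC(=O)[C@@H:9]([CH:6]=[CH:7]1)[CH:8]=[C:5]2OC`. As drawn, from left to right, this step is a Diels-Alder reaction of a 2-pyrone with an alkyne.

Which atoms meet? On the ring they are C1 and C9, and C9 is the ring carbon bonded to the carbonyl carbon. Two bonds form, C9-C8 and C1-C5, and each end of the triple bond finds one ring carbon. The drawing shows no bond that breaks.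

What sits on these four atoms? C1 holds the ester group, the ring oxygen and C7, and it has no hydrogen. C9 holds a hydrogen, the carbonyl carbon and C6. C5 holds the methoxy group and C8 holds a hydrogen. So the carbon with the ester group meets the carbon with the methoxy group, and the two carbons with a hydrogen meet each other.

What becomes of the other bonds between these atoms? Written with localised double bonds, the ring has them at C9-C6 and C7-C1, with a single bond at C6-C7. C9-C6 drops to a single bond. C7-C1 drops to a single bond. C6-C7 rises to a double bond. C8-C5, a triple bond in the reactant, stands as a double bond in the product.

What does the product look like? It is `COC(=O)[C@@:1]12[CH:7]=[CH:6][C@@H:9]([CH:8]=[C:5]1OC)C(=O)O2`. C1 and C9 are now joined by three bridges, each two atoms long: the ring oxygen with the carbonyl carbon, C7 with C6, and C5 with C8. C1 has four neighbours, the ester group among them, and C9 has four, its hydrogen among them. The methoxy group stays on C5.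

Where on the path between these two ends does the saddle point lie, and where does this step stand among its like?

A bond's progress is the share made of its change in Wiberg bond order from end to end of the path; the energies, electronic, in the gas phase, at B3LYP-D3(BJ)/def2-SVP, count from the complex of the two partners. This step's barrier is 27.1 kcal/mol and its reaction energy -33.8 kcal/mol. The saddle point has C9-C8 at 2.24 Å (bond order 0.32) and C1-C5 at 2.25 Å (bond order 0.29). 32%: so far, on the mean, the two forming bonds have come at the saddle point; over 375 steps of the class, computed alike, the median is 33%, and the middle eight tenths run from 31% to 34%: this step lies at the lower edge of that span, within a point of its end. Up to a reaction energy of -32.2 kcal/mol, their median, these steps make up the more downhill half, with saddle points at a median of 32%; the other half at 34%: in this class the bonds have come less far at the saddle points of the more downhill steps; this step is of the more downhill half. Beside two other classes computed alike, from the most downhill on, each with its median reaction energy and the median of how far the bonds have come at its saddle points: 108 steps of the kind a 1,5-electrocyclisation of an N-vinyl nitrile imine: -39.9 kcal/mol, 26%; this step's own class, 375 steps: -32.2 kcal/mol, 33%; 79 steps of the kind a 1,3-dipolar cycloaddition of nitrous oxide to an alkene: +0.9 kcal/mol, 42%. In this step's class the bonds have come within 2 points of the class's median in eight of ten or more of the steps: so much to allow for on a next step of the class; less far the more downhill that next step is. At the more reliable ωB97M-V/def2-TZVP the median reaction energy for the 1,5-electrocyclisation of an N-vinyl nitrile imine would be about -51 kcal/mol in place of -39.9 kcal/mol. At ωB97M-V/def2-TZVP the median reaction energy for the 1,3-dipolar cycloaddition of nitrous oxide to an alkene would be about -5 kcal/mol in place of +0.9 kcal/mol, so over half of the steps counted for it are downhill, not uphill.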